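Let us begin with what the two paths have in common: the same two molecules on the board, `C[C:5](C)=[N+:7]=[N-:1]` and `C/[CH:3]=[CH:4]/C1CCC1`. In the left one a chain of three atoms runs from C5 through N7 to N1. C5 carries two methyl groups, and as drawn N7 has a formal plus charge and N1 a formal minus charge. In the right one a double bond joins C3 and C4. C3 carries a methyl group and C4 a cyclobutyl ring, and that ring of four carbons takes no part in the bond changes we draw. The ends of the chain are C5 and N1, the ends of the double bond are C3 and C4, and on either path each end of the chain picks up one end of the double bond. Two bonds form, and a new ring of five atoms closes, made of C5, N7, N1, C3 and C4. On either path C3-C4 drops to a single bond, and C5-N7 drops to a single bond as well.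

The fork lies in the pairing. Path 1 is `C[C:5](C)=[N+:7]=[N-:1].C/[CH:3]=[CH:4]/C1CCC1>>C[C:5]1(C)[N:7]=[N:1][C@@H:4](C2CCC2)[C@@H:3]1C`: here C5-C3 forms and N1-C4 forms, and the product ring has the methyl-bearing C3 beside C5 and the cyclobutyl-bearing C4 beside N1. Path 2 is `C[C:5](C)=[N+:7]=[N-:1].C/[CH:3]=[CH:4]/C1CCC1>>C[C:5]1(C)[N:7]=[N:1][C@@H:3](C)[C@@H:4]1C1CCC1`: here C5-C4 forms and N1-C3 forms, and the two carbons change places in the ring, with C4 beside C5 and C3 beside N1.

Three things are open. What lengths do the new bonds have at each transition state? How high is each barrier, and how do the two barriers stand to each other? And in what do the two transition states differ?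

Let us walk along path 1 to its saddle point. The reacting atoms there form a ring of five atoms, with C3 reaching toward C5 and C4 reaching toward N1. The optimised structure has lengths of 2.29 Å for C5-C3 and 2.26 Å for N1-C4 at the transition state of path 1. Now we redraw the pairing and go to path 2, where C4 reaches toward C5 and C3 reaches toward N1. Here the calculation finds lengths of 2.32 Å for C5-C4 and 2.24 Å for N1-C3 at the transition state of path 2.

Now to the energies. Unless something else is named, an energy here is an electronic energy at ωB97M-V/def2-TZVP on geometries from B3LYP-D3(BJ)/def2-SVP in the gas phase and a barrier is counted from the separated molecules. Each path has its barrier, and the barrier in electronic energy above the separated molecules at ωB97M-V/def2-TZVP//B3LYP-D3(BJ)/def2-SVP in the gas phase on path 2, 15.3 kcal/mol, and that on path 1, 14.5 kcal/mol, are about the same. How far apart is that pair? The barrier in electronic energy above the separated molecules at ωB97M-V/def2-TZVP//B3LYP-D3(BJ)/def2-SVP in the gas phase of path 1 and that of path 2 lie 0.8 kcal/mol apart, which counts as about the same. Where does that leave us at the fork? Path 1 and path 2 lie too close to name a winner. And the two product rings? The reaction energy in electronic energy between the separate, relaxed molecules of the two sides at ωB97M-V/def2-TZVP//B3LYP-D3(BJ)/def2-SVP in the gas phase on path 2, -43.6 kcal/mol, and that on path 1, -43.5 kcal/mol, are about the same.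

We turn now to the transition states themselves, one question at a time. A word on our terms: the bond orders are of Wiberg's kind, in the IAO basis and the charges are IAO charges, at B3LYP-D3(BJ)/def2-SVP. On path 1, does C5-C3 or N1-C4 have the lead? At the transition state of path 1, C5-C3 and N1-C4 are about equally far along. And on path 2, with C5-C4 and N1-C3? At the transition state of path 2, C5-C4 and N1-C3 are about equally far along. Where along the way do these two saddle points stand? The transition state is early in both paths.

Next we look at C5 and N1, the two atoms of `C[C:5](C)=[N+:7]=[N-:1]` that take up the new bonds. The two paths are about the same in the charge on C5 and the charge on N1, all at the transition state. The paths differ in which carbon meets which atom. We therefore write the charges on C3 and C4 side by side on the board. Path 1 shows a charge of -0.15 e on C3 at the transition state of path 1 and a charge of -0.16 e on C4. Path 2 shows a charge of -0.14 e on C3 at the transition state of path 2 and a charge of -0.17 e on C4.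

There is one further pair of barriers to put on the board. The barrier in electronic energy above the separated molecules at B3LYP-D3(BJ)/def2-SVP in the gas phase on path 2, 12.1 kcal/mol, and that on path 1, 11.3 kcal/mol, are about the same.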